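`C/[N:6]=[N+:2](/C)[O-:9].C[CH:4]=[CH2:8]`

Five atoms, N6, N2, O9, C4 and C8, make up the ring of the reacting atoms at the saddle point, and the shape of this transition state is endo. The step joins `C/[N:6]=[N+:2](/C)[O-:9]` and `[CH2:8]=[CH:4]C`. In `C/[N:6]=[N+:2](/C)[O-:9]`, N6 bears a methyl group and is double-bonded to N2, which bears a methyl group of its own and O9; N2 carries the formal positive charge and O9 the formal negative one. In `[CH2:8]=[CH:4]C`, C4 bears the methyl group and C8 is the methylene end. The new bonds are N6-C8 and O9-C4. N6-N2 drops to a single bond, and C8-C4 drops to a single bond. The drawn product is `C[C@@H]1CN(C)N(C)O1`.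

The saddle point and the minima on both sides were optimised at B3LYP-D3(BJ)/def2-SVP, and every other level in this discussion is a single point on those geometries. What does each level give for the barrier of this step, and what for its reaction energy? Which way does each shift go, and by how much?

The level is B3LYP-D3(BJ)/def2-SVP in the gas phase and the energies are given in electronic energy, unless something else is named; a barrier is counted from the separated molecules. For this step, the calculation arrives at a 23.6 kcal/mol barrier in electronic energy above the separated molecules at B3LYP-D3(BJ)/def2-SVP in the gas phase. Across the whole step stands a reaction energy in electronic energy between the separate, relaxed molecules of the two sides at B3LYP-D3(BJ)/def2-SVP in the gas phase that comes to -14.6 kcal/mol.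

Begin with the level at which the basis set alone is exchanged. The result for the saddle point is a 22.5 kcal/mol barrier in electronic energy above the separated molecules at B3LYP-D3(BJ)/6-31G(d)//B3LYP-D3(BJ)/def2-SVP in the gas phase. Beside it stands a reaction energy in electronic energy between the separate, relaxed molecules of the two sides at B3LYP-D3(BJ)/6-31G(d)//B3LYP-D3(BJ)/def2-SVP in the gas phase that comes to -16.4 kcal/mol. In electronic energy in the gas phase, the change from B3LYP-D3(BJ)/def2-SVP to B3LYP-D3(BJ)/6-31G(d)//B3LYP-D3(BJ)/def2-SVP lowers the barrier, counted from the separated molecules, by 1.2 kcal/mol.

Next come two levels that share their basis set with the geometry's own level. One of them yields a 23.1 kcal/mol barrier in electronic energy above the separated molecules at PBE0-D3(BJ)/def2-SVP//B3LYP-D3(BJ)/def2-SVP in the gas phase. For the overall step there is a reaction energy in electronic energy between the separate, relaxed molecules of the two sides at PBE0-D3(BJ)/def2-SVP//B3LYP-D3(BJ)/def2-SVP in the gas phase that comes to -20.2 kcal/mol. In electronic energy in the gas phase, the change from B3LYP-D3(BJ)/def2-SVP to PBE0-D3(BJ)/def2-SVP//B3LYP-D3(BJ)/def2-SVP moves the barrier, counted from the separated molecules, by 0.5 kcal/mol, which counts as about the same. The other yields a 27.0 kcal/mol barrier in electronic energy above the separated molecules at ωB97X-D/def2-SVP//B3LYP-D3(BJ)/def2-SVP in the gas phase. Its counterpart for the overall step is a reaction energy in electronic energy between the separate, relaxed molecules of the two sides at ωB97X-D/def2-SVP//B3LYP-D3(BJ)/def2-SVP in the gas phase that comes to -19.8 kcal/mol. In electronic energy in the gas phase, the change from B3LYP-D3(BJ)/def2-SVP to ωB97X-D/def2-SVP//B3LYP-D3(BJ)/def2-SVP raises the barrier, counted from the separated molecules, by 3.4 kcal/mol.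

Two levels remain, and these two share a basis set of their own. One of them places the saddle point at a 29.2 kcal/mol barrier in electronic energy above the separated molecules at M06-2X/def2-TZVP//B3LYP-D3(BJ)/def2-SVP in the gas phase. With it goes a reaction energy in electronic energy between the separate, relaxed molecules of the two sides at M06-2X/def2-TZVP//B3LYP-D3(BJ)/def2-SVP in the gas phase that comes to -17.8 kcal/mol. In electronic energy in the gas phase, the change from B3LYP-D3(BJ)/def2-SVP to M06-2X/def2-TZVP//B3LYP-D3(BJ)/def2-SVP raises the barrier, counted from the separated molecules, by 5.6 kcal/mol. The other places the saddle point at a 29.0 kcal/mol barrier in electronic energy above the separated molecules at ωB97M-V/def2-TZVP//B3LYP-D3(BJ)/def2-SVP in the gas phase. With it goes a reaction energy in electronic energy between the separate, relaxed molecules of the two sides at ωB97M-V/def2-TZVP//B3LYP-D3(BJ)/def2-SVP in the gas phase that comes to -17.6 kcal/mol. In electronic energy in the gas phase, the change from B3LYP-D3(BJ)/def2-SVP to ωB97M-V/def2-TZVP//B3LYP-D3(BJ)/def2-SVP raises the barrier, counted from the separated molecules, by 5.4 kcal/mol.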